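I start from the drawing: `C1CC1[NH2+:4][BH3-:1].C1C[C:5](=[O:6])C1>>C1CC1[NH:4][BH2:1].C1C[CH:5]([OH:6])C1`.

H4-O6 forms and H1-C5 forms. H4-N4 breaks and B1-H1 breaks. C5-O6 drops to a single bond. So H4 moves from N4 to O6, and H1 moves from B1 to C5. As drawn, N4 carries a formal positive charge and B1 a formal negative charge. The carbonyl partner is a four-membered ring. The amine partner carries a three-membered ring.

The step drawn here, read from left to right, is a transfer of two hydrogens from an amine borane to a carbonyl group.

How high is the saddle point of this step? How many correct numbers can that one saddle point carry? Which kind of energy moves it, and in which direction? Does the standard state move it? I will take these one kind of energy at a time.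

I fix my reference now: the setting, unless another is named: electronic energy, ωB97M-V/def2-TZVP//B3LYP-D3(BJ)/def2-SVP, the gas phase, with a barrier measured from the separated molecules. For this step, the calculation finds a barrier of 6.1 kcal/mol above the separated molecules, in electronic energy at ωB97M-V/def2-TZVP//B3LYP-D3(BJ)/def2-SVP in the gas phase.

Zero-point energy is my next term. With it, the step has a barrier of 5.9 kcal/mol above the separated molecules, in electronic energy with zero-point energy at ωB97M-V/def2-TZVP//B3LYP-D3(BJ)/def2-SVP in the gas phase. Taken as a shift, at B3LYP-D3(BJ)/def2-SVP in the gas phase, electronic energy with zero-point energy in place of electronic energy moves the barrier, counted from the separated molecules, by 0.2 kcal/mol: the two values count as about the same.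

The heat of activation is the heat taken up at constant pressure in going from the starting molecules to the saddle point. The step shows a barrier of 4.9 kcal/mol above the separated molecules, in enthalpy at ωB97M-V/def2-TZVP//B3LYP-D3(BJ)/def2-SVP in the gas phase. Taken as a shift, at B3LYP-D3(BJ)/def2-SVP in the gas phase, enthalpy in place of electronic energy lowers the barrier, counted from the separated molecules, by 1.2 kcal/mol.

Next, with harmonic modes, I arrive at a barrier of 18.9 kcal/mol above the separated molecules, in free energy (harmonic, 1 atm) at ωB97M-V/def2-TZVP//B3LYP-D3(BJ)/def2-SVP in the gas phase. At B3LYP-D3(BJ)/def2-SVP in the gas phase, free energy (harmonic, 1 atm) in place of electronic energy raises the barrier, counted from the separated molecules, by 12.8 kcal/mol.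

The low modes get their own treatment now. The same saddle point carries a barrier of 18.8 kcal/mol above the separated molecules, in free energy (low modes after Grimme, 1 atm) at ωB97M-V/def2-TZVP//B3LYP-D3(BJ)/def2-SVP in the gas phase. At B3LYP-D3(BJ)/def2-SVP in the gas phase, free energy (low modes after Grimme, 1 atm) in place of electronic energy raises the barrier, counted from the separated molecules, by 12.7 kcal/mol.

The standard state is my final change. I go back to harmonic modes and switch to the molar standard state, which brings me to a barrier of 17.0 kcal/mol above the separated molecules, in free energy (harmonic, 1 M) at ωB97M-V/def2-TZVP//B3LYP-D3(BJ)/def2-SVP in the gas phase. At B3LYP-D3(BJ)/def2-SVP in the gas phase, free energy (harmonic, 1 M) in place of electronic energy raises the barrier, counted from the separated molecules, by 10.9 kcal/mol.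

Now I apply both changes at once. The saddle point then carries a barrier of 16.9 kcal/mol above the separated molecules, in free energy (low modes after Grimme, 1 M) at ωB97M-V/def2-TZVP//B3LYP-D3(BJ)/def2-SVP in the gas phase. At B3LYP-D3(BJ)/def2-SVP in the gas phase, free energy (low modes after Grimme, 1 M) in place of electronic energy raises the barrier, counted from the separated molecules, by 10.8 kcal/mol.

Where does the step lead? The step has a reaction energy of -11.0 kcal/mol between the minima at the two ends of the path, in electronic energy at ωB97M-V/def2-TZVP//B3LYP-D3(BJ)/def2-SVP in the gas phase. The path shows a reaction energy of -10.4 kcal/mol between the minima at the two ends of the path, in electronic energy at B3LYP-D3(BJ)/def2-SVP in the gas phase.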